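The question is which bonds change when this nitrile sulfide and this alkene react, and how high the barrier of the step is. The reaction as drawn, `C[C:4]#[N+:7][S-:8].C[C:3](C)=[CH:5]c1ccoc1>>C[C:4]1=[N:7][S:8][C:3](C)(C)[C@H:5]1c1ccoc1`, places a methyl group on C4, two methyl groups on C3, and one hydrogen and a furan ring on C5. As drawn, from left to right, this step is a 1,3-dipolar cycloaddition of a nitrile sulfide to an alkene.

The nitrile sulfide is a chain of three heavy atoms: C4 is triple-bonded to N7, and N7 is singly bonded to S8. N7 carries a formal positive charge and S8 a formal negative charge. The alkene has one carbon-carbon double bond, C5-C3, with no hydrogen on C3. The furan is a five-membered ring of four carbons and one oxygen. The ring carbon joined to C5 is one atom removed from the ring oxygen, and the bonds of the ring are drawn alike on both sides of the reaction.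

The two ends of the chain bond to the two ends of the double bond. C4 bonds to C5, and S8 bonds to C3, so two bonds form in this step. C5-C3 drops to a single bond, and C4-N7 drops from a triple bond to a double bond. The formal charges on N7 and S8 are absent from the drawn product.

The product holds a new five-membered ring of one sulfur, one nitrogen and three carbons. In this ring C4 bears its methyl group, C3 bears its two methyl groups, and C5 is a stereocentre bearing hydrogen and the furan ring.

Both barriers count from the separated molecules, at B3LYP-D3(BJ)/def2-SVP in the gas phase, with geometries and harmonic frequencies of that level; in this class two molecules meet at the saddle point. Added here is the change in zero-point energy, the energy that a molecule's vibrations keep even at absolute zero. The barrier goes from 6.6 kcal/mol in electronic energy to 7.3 kcal/mol with zero-point energy: by +0.7 kcal/mol. 491 reactions counted for the class: a median correction of +1.0 kcal/mol, four in five between +0.7 kcal/mol and +1.3 kcal/mol. Among these reactions a correction of +1.0 kcal/mol brought the electronic barrier to the one with zero-point energy, within a margin of 0.3 kcal/mol, in at least four cases in five. This reaction's own sum, 7.6 kcal/mol, misses the computed 7.3 kcal/mol by 0.3 kcal/mol: inside the margin.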